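`N#C[C:7]1=[C:9](Br)[O:6][C:1](=[O:10])[C:8]1=[O:5]`

Notes to self on this one. C7 carries the cyano group and is double-bonded to C9, which carries the bromine and the ring oxygen O6. C1 is a carbonyl carbon with O10, sitting between O6 and C8, and C8 is a ketone carbon with O5 that closes the five-membered ring back to C7. The step as drawn: `N#C[C:7]1=[C:9](Br)[O:6][C:1](=[O:10])[C:8]1=[O:5]>>N#C[C:7]([C:9](Br)=[O:6])=[C:8]=[O:5].[C-:1]#[O+:10]`.

The step drawn here, read from left to right, is a loss of carbon monoxide from a furan-2,3-dione to an alpha-oxoketene.

O6-C1 and C1-C8 both break, so C1 leaves with O10 as carbon monoxide. In the chain that stays, O6-C9 rises to a double bond, C7-C9 drops to a single bond and C8-C7 rises to a double bond, while in the fragment that leaves, C1-O10 rises to a triple bond.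

From the structures one would expect the adjacent carbonyl groups to destabilise the ring. The forecaster reasoned that the groups at both ends of the chain would lower the barrier. The forecaster expected carbon monoxide to be a very stable fragment. It reasoned that losing the ring and the carbonyl repulsion would slightly outweigh the loss of the two bonds to C1. The two sides should then lie roughly level, with the products slightly below the reactant.

Now the climb itself. The setting, unless another is named: electronic energy, ωB97M-V/def2-TZVP//B3LYP-D3(BJ)/def2-SVP, the gas phase, with a barrier measured from the reactant at its lowest located minimum. The saddle point stands at a barrier of 18.6 kcal/mol above the reactant at its lowest located minimum, in electronic energy at ωB97M-V/def2-TZVP//B3LYP-D3(BJ)/def2-SVP in the gas phase. The blind forecast of 31.0 kcal/mol for the barrier in electronic energy above the reactant at its lowest located minimum at ωB97M-V/def2-TZVP//B3LYP-D3(BJ)/def2-SVP in the gas phase was 12.4 kcal/mol too high.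

Next come the other kinds of energy for that same saddle point. The first stop is a barrier of 16.1 kcal/mol above the reactant at its lowest located minimum, in electronic energy with zero-point energy at ωB97M-V/def2-TZVP//B3LYP-D3(BJ)/def2-SVP in the gas phase. Thermal terms bring us to a barrier of 16.8 kcal/mol above the reactant at its lowest located minimum, in enthalpy at ωB97M-V/def2-TZVP//B3LYP-D3(BJ)/def2-SVP in the gas phase. The free energy appears as a barrier of 14.9 kcal/mol above the reactant at its lowest located minimum, in free energy (harmonic, 1 atm) at ωB97M-V/def2-TZVP//B3LYP-D3(BJ)/def2-SVP in the gas phase. Its low-mode variant is a barrier of 15.3 kcal/mol above the reactant at its lowest located minimum, in free energy (low modes after Grimme, 1 atm) at ωB97M-V/def2-TZVP//B3LYP-D3(BJ)/def2-SVP in the gas phase.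

For a free energy, the standard state is the reference at which every species is counted: a fixed molarity for a dissolved species, a fixed pressure for a gas. On the molar reference the calculation has a barrier of 14.9 kcal/mol above the reactant at its lowest located minimum, in free energy (harmonic, 1 M) at ωB97M-V/def2-TZVP//B3LYP-D3(BJ)/def2-SVP in the gas phase. The low-mode counterpart reads as a barrier of 15.3 kcal/mol above the reactant at its lowest located minimum, in free energy (low modes after Grimme, 1 M) at ωB97M-V/def2-TZVP//B3LYP-D3(BJ)/def2-SVP in the gas phase.

Now the same geometries at other levels: the barrier in electronic energy above the reactant at its lowest located minimum in the gas phase, always with the saddle point and the minima on both sides as optimised at B3LYP-D3(BJ)/def2-SVP, comes to 18.9 kcal/mol at B3LYP-D3(BJ)/def2-SVP, 15.6 kcal/mol at B3LYP-D3(BJ)/def2-TZVP, 20.2 kcal/mol at M06-2X/6-31G(d), 23.5 kcal/mol at ωB97X-D/def2-SVP and 18.6 kcal/mol at ωB97M-V/def2-TZVP. First the basis set: in electronic energy in the gas phase, the change from B3LYP-D3(BJ)/def2-SVP to B3LYP-D3(BJ)/def2-TZVP//B3LYP-D3(BJ)/def2-SVP lowers the barrier, counted from the reactant at its lowest located minimum, by 3.3 kcal/mol. Swapping the functional is the next case: in electronic energy in the gas phase, the change from B3LYP-D3(BJ)/def2-SVP to M06-2X/6-31G(d)//B3LYP-D3(BJ)/def2-SVP raises the barrier, counted from the reactant at its lowest located minimum, by 1.3 kcal/mol. One further swap remains: in electronic energy in the gas phase, the change from B3LYP-D3(BJ)/def2-SVP to ωB97X-D/def2-SVP//B3LYP-D3(BJ)/def2-SVP raises the barrier, counted from the reactant at its lowest located minimum, by 4.6 kcal/mol.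

Continuum media come last. At B3LYP-D3(BJ)/def2-SVP, in electronic energy, a conductor-like polarizable continuum model of acetonitrile in place of the gas phase raises the barrier, counted from the reactant at its lowest located minimum, by 1.3 kcal/mol. For the second model of that solvent, at B3LYP-D3(BJ)/def2-SVP, in electronic energy, the SMD (solvation model based on density) continuum model of acetonitrile in place of the gas phase raises the barrier, counted from the reactant at its lowest located minimum, by 1.8 kcal/mol. Turning to the other solvent, at B3LYP-D3(BJ)/def2-SVP, in electronic energy, a conductor-like polarizable continuum model of toluene in place of the gas phase moves the barrier, counted from the reactant at its lowest located minimum, by 0.7 kcal/mol: the two values count as about the same. Its second model completes the set: at B3LYP-D3(BJ)/def2-SVP, in electronic energy, the SMD (solvation model based on density) continuum model of toluene in place of the gas phase raises the barrier, counted from the reactant at its lowest located minimum, by 1.5 kcal/mol.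

And where the step leads. The path ends with a reaction energy of 3.1 kcal/mol between the minima at the two ends of the path, in electronic energy at ωB97M-V/def2-TZVP//B3LYP-D3(BJ)/def2-SVP in the gas phase. The geometry's own level shows a reaction energy of 8.9 kcal/mol between the minima at the two ends of the path, in electronic energy at B3LYP-D3(BJ)/def2-SVP in the gas phase. The separated products show a reaction energy of 4.7 kcal/mol between the separate, relaxed molecules of the two sides, in electronic energy at ωB97M-V/def2-TZVP//B3LYP-D3(BJ)/def2-SVP in the gas phase. The blind forecast of -3.0 kcal/mol for the reaction energy in electronic energy between the separate, relaxed molecules of the two sides at ωB97M-V/def2-TZVP//B3LYP-D3(BJ)/def2-SVP in the gas phase was 7.7 kcal/mol too low.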